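Notes to self, one change in a sulfur addition. Begin with the drawing. The ethyl member is `C[C:1](C)=[O+:4][O-:5].CCC(CC)[SH:7]>>CCC(CC)[S:7][C:1](C)(C)[O:4][OH:5]`: `C[C:1](C)=[O+:4][O-:5]` meets `CCC([SH:7])CC`, and S7 sits on a carbon that carries two ethyl groups and a hydrogen. In the cyano member `C[C:1](C)=[O+:4][O-:5]` stays as it was, and the sulfur partner is `N#CC([SH:7])C#N`, where the same carbon carries two cyano groups. The varied groups stand on the carbon bonded to S7. That carbon itself gains and loses no bond, and S7 right beside it does both: C1-S7 forms and S7-H7 breaks. H7 ends on O5, where O5-H7 forms, and C1-O4 drops to a single bond. The formal charges drawn on O4 and O5 are gone in the product, which has an oxygen chain ending in H7.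

Open questions. What does swapping ethyl for cyano do to the barrier? Which of the three bonds has moved at the saddle point of each member? What charge sits on the reacting atoms?

The barrier comes before anything else, and energies are given in electronic energy at ωB97M-V/def2-TZVP//B3LYP-D3(BJ)/def2-SVP in the gas phase and a barrier is counted from the separated molecules, unless something else is named. In the calculation, going from the cyano member to the ethyl member raises the barrier in electronic energy above the separated molecules at ωB97M-V/def2-TZVP//B3LYP-D3(BJ)/def2-SVP in the gas phase by 9.3 kcal/mol, from -12.1 kcal/mol to -2.8 kcal/mol.

Now the two transition states, where bond orders are Wiberg bond orders in the IAO basis and charges are IAO charges, at B3LYP-D3(BJ)/def2-SVP. Start with S7-H7, the bond breaking at the atom beside the varied carbon. Here the share of its change in bond order that S7-H7 has made at the transition state of the cyano member, 52%, is larger than that at the transition state of the ethyl member, 22%. Then the bond that receives the same hydrogen: the share of its change in bond order that O5-H7 has made at the transition state of the ethyl member, 23%, is smaller than that at the transition state of the cyano member, 58%. The other bond at S7 comes next, and the share of its change in bond order that C1-S7 has made at the transition state of the cyano member, 10%, is smaller than that at the transition state of the ethyl member, 26%.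

How evenly do the bonds move inside each member? S7-H7 is further along than C1-S7 at the transition state of the cyano member, and at the transition state of the cyano member, C1-S7 is less advanced than O5-H7. At the transition state of the ethyl member, O5-H7 and S7-H7 are about equally far along. And where on the path do these saddle points stand? Computed, the transition state is early in both members.

Where does the step end? The calculation has that the reaction energy in electronic energy between the separate, relaxed molecules of the two sides at ωB97M-V/def2-TZVP//B3LYP-D3(BJ)/def2-SVP in the gas phase for the cyano member, -44.2 kcal/mol, is lower than that for the ethyl member, -41.5 kcal/mol.

Charges now, beginning at the sulfur: the charge on S7 at the transition state of the ethyl member, -0.13 e, is more positive than that at the transition state of the cyano member, -0.35 e. The moving hydrogen is next: the charge on H7 at the transition state of the cyano member, 0.25 e, is more positive than that at the transition state of the ethyl member, 0.14 e. At the carbon under attack, the charge on C1 at the transition state of the cyano member, 0.41 e, is more positive than that at the transition state of the ethyl member, 0.34 e. Then the oxygen that takes up the hydrogen: the charge on O5 at the transition state of the cyano member, -0.33 e, is more positive than that at the transition state of the ethyl member, -0.45 e.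

Does the charge on O5 go along with the barrier here?

In this pair the lower barrier in electronic energy above the separated molecules at ωB97M-V/def2-TZVP//B3LYP-D3(BJ)/def2-SVP in the gas phase goes with the less negative charge on O5 at the transition state.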